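`[H]/N=C(/C)C1C[CH:4]1[CH:2]=[O:7]`

Let's start with what you can read off the drawing. The molecule has a three-membered carbon ring. On one ring carbon, C4, sits a formyl group: its carbon is C2, which carries H2 and a double bond to O7. C4 also holds one hydrogen of its own. On one side, C4 has a methylene carbon as its ring neighbour. On the other side, it has a ring carbon that bears an imine group, and the imine carbon also carries a methyl group.

Here is the reaction as drawn: `[H]/N=C(/C)C1C[CH:4]1[CH:2]=[O:7]>>[O+:7]#[C-:2].[H]/N=C(/C)C1C[CH2:4]1`. What do you see on the right? There is carbon monoxide, made of C2 and O7, drawn with a triple bond and with formal charges, plus on O7 and minus on C2. Beside it stands the ring with its imine side chain, and C4 now carries two hydrogens, one of them the former H2. The ring is still closed, and no bond of the imine group changes in the drawing.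

Now count the bonds. C4-H2 forms. C2-H2 breaks. C4-C2 breaks. That makes one new bond and two lost, and C2 ends up bonded to O7 alone. H2 starts on C2 and ends on C4, the atom next to it.

Two conventions come next. Unless something else is named, an energy here is an electronic energy at B3LYP-D3(BJ)/def2-SVP in the gas phase, and a barrier is counted from the minimum at the reactant end of the path. Charges are IAO charges and bond orders are Wiberg bond orders in the IAO basis. Now for the path itself: the path has a single stage.

Put your eye on H2 and on the gap between it and C4: at 24% of the stretch of the path in which the bonds change the electronic energy at B3LYP-D3(BJ)/def2-SVP in the gas phase is 68.7 kcal/mol above the minimum at the reactant end of the path, with C4-H2 at 2.08 Å (bond order 0.00), C2-H2 at 1.09 Å (0.91), C4-C2 at 2.03 Å (0.73).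

How high is the barrier for this step? The calculation gives an 86.9 kcal/mol barrier in electronic energy above the minimum at the reactant end of the path at B3LYP-D3(BJ)/def2-SVP in the gas phase. Beside it stands an 88.8 kcal/mol barrier in electronic energy above the minimum at the reactant end of the path at ωB97M-V/def2-TZVP//B3LYP-D3(BJ)/def2-SVP in the gas phase.

Where on the way does the transition state lie? The transition state lies at 35% of the stretch of the path in which the bonds change. How far have C4-H2, C2-H2 and C4-C2 changed there? The three forming and breaking bonds have made 19% of their change in bond order at the transition state, on average: by that measure (under 40% early, over 60% late) it is early; where it lies on the way, in per cent of the stretch, is another measure.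

Now follow H2 over to C4, and keep C2 in view as well: at 98% of the stretch of the path in which the bonds change the electronic energy at B3LYP-D3(BJ)/def2-SVP in the gas phase is 16.6 kcal/mol above the minimum at the reactant end of the path, with C4-H2 at 1.09 Å (bond order 0.89), C2-H2 at 1.92 Å (0.06), C4-C2 at 2.78 Å (0.05).

At 98% of that stretch the path is not yet at its end: the energy there lies 7.3 kcal/mol above the minimum at the product end of the path. The step has a reaction energy in electronic energy between the minima at the two ends of the path at B3LYP-D3(BJ)/def2-SVP in the gas phase that comes to 9.3 kcal/mol.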